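Before anything else, take a look at this molecule: `CO[C:7](=[CH2:9])[O:6][CH2:4]/[CH:3]=[CH:2]/CC(C)C`. What sits on the reacting atoms? C7 carries a methoxy group and a methylene end, C9, and it is joined through O6 to C4, a methylene carbon. C4 is bonded to C3, and C3 is joined by a double bond to C2. C2 bears an isobutyl chain, and the double bond between C3 and C2 is drawn trans. So you have two carbon-carbon double bonds with O6 and C4 between them. Count along the chain and you pass six atoms: C9, C7, O6, C4, C3, C2.

What can those six atoms do? Here is the step as drawn: `CO[C:7](=[CH2:9])[O:6][CH2:4]/[CH:3]=[CH:2]/CC(C)C>>CO[C:7]([CH2:9][C@@H:2](CC(C)C)[CH:3]=[CH2:4])=[O:6]`. C9-C2 forms and O6-C4 breaks. C7-O6 rises to a double bond, C4-C3 rises to a double bond, C9-C7 drops to a single bond and C3-C2 drops to a single bond. You end with an ester group and a vinyl group on C2.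

So where is the fork? The bonds are the same on both paths. The reacting atoms form a ring of six atoms at the transition state, and each path goes by the shape of that ring: boat or chair. The boat path ends in `[CH2:4]=[CH:3][C@@H:2]([CH2:9][C:7](=[O:6])OC)CC(C)C`, the chair path in `[CH2:4]=[CH:3][C@H:2]([CH2:9][C:7](=[O:6])OC)CC(C)C`. Compare the two and you see that they are mirror images, but the hand drawn at C2 is arbitrary: the reactant is achiral, so each path gives both enantiomers.

What would you expect from the structures? The forecaster reasoned that the chair would let the forming and breaking bonds stagger. It reasoned that the chair would also keep the two partial pi systems from eclipsing. The forecaster argued that the boat would force C7 and C3 into an eclipsed relationship and would bring the methoxy group on C7 closer to the allyl fragment. The forecaster thought that the isobutyl group on C2 would be pushed toward the substituents on C7 in the boat. The forecaster expected that the chair path would have the lower barrier. It also guessed a figure for the gap between the two.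

Ground rules before any figure: unless something else is named, an energy here is an electronic energy at ωB97M-V/def2-TZVP on geometries from B3LYP-D3(BJ)/def2-SVP in the gas phase, and a barrier is counted from the reactant at its lowest located minimum. On the order of the two barriers: the blind forecast that the chair path would have the lower barrier holds: the barrier in electronic energy above the reactant at its lowest located minimum at ωB97M-V/def2-TZVP//B3LYP-D3(BJ)/def2-SVP in the gas phase on the chair path, 24.7 kcal/mol, is lower than that on the boat path, 26.9 kcal/mol. The blind forecast of 4.0 kcal/mol for the gap by which the chair path would lie below the other, both barriers taken in electronic energy above the reactant at its lowest located minimum at ωB97M-V/def2-TZVP//B3LYP-D3(BJ)/def2-SVP in the gas phase, came out 1.8 kcal/mol too large, which counts as a hit.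

Side by side, the barrier in electronic energy above the reactant at its lowest located minimum at ωB97M-V/def2-TZVP//B3LYP-D3(BJ)/def2-SVP in the gas phase of the chair path lies 2.2 kcal/mol below that of the boat path. What is the verdict? The chair path is favoured over the boat path, of the paths computed. A second pair of barriers is worth your eye: the barrier in electronic energy above the reactant at its lowest located minimum at B3LYP-D3(BJ)/def2-SVP in the gas phase on the boat path, 21.8 kcal/mol, is higher than that on the chair path, 19.8 kcal/mol. And the two products? The reaction energy in electronic energy between the separate, relaxed molecules of the two sides at ωB97M-V/def2-TZVP//B3LYP-D3(BJ)/def2-SVP in the gas phase on the boat path, -35.0 kcal/mol, and that on the chair path, -35.0 kcal/mol, are about the same.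

Now to the transition states, with one definition for the bonds: by bond order is meant the Wiberg bond order in the IAO basis, at B3LYP-D3(BJ)/def2-SVP. Where do they sit on the path? The transition state is early in both paths. What do the two paths share here? The two paths are about the same in the O6-C4 distance, the share of its change in bond order that C9-C2 has made and the share of its change in bond order that O6-C4 has made, all at the transition state.

Now take each path in turn. The boat saddle point shows lengths of 2.56 Å for C9-C2 and 1.89 Å for O6-C4 at the boat transition state, and at the boat transition state, C9-C2 is less advanced than O6-C4. The chair saddle point shows lengths of 2.48 Å for C9-C2 and 1.88 Å for O6-C4 at the chair transition state, and at the chair transition state, O6-C4 is further along than C9-C2. The difference sits in the forming bond: C9-C2 at the boat transition state, 2.56 Å, is longer than that bond at the chair transition state, 2.48 Å.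

And the C9-C2 distance at the transition state, does it go along with the barrier?

In this pair the lower barrier in electronic energy above the reactant at its lowest located minimum at ωB97M-V/def2-TZVP//B3LYP-D3(BJ)/def2-SVP in the gas phase goes with the shorter C9-C2 distance at the transition state.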